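On seeing the structures, the forecaster thought of an insertion: one double bond of the allene would wedge itself into a carbon-carbon single bond of the ketone. The reactants are `C=[C:1]=[CH2:9]` and `C[C:4](=O)[CH:8](C)C`, and the product is `C=[C:1]([CH2:9][C:4](C)=O)[CH:8](C)C`.

Which bonds change? In the ketone, the carbonyl carbon C4 is bonded to the isopropyl carbon C8. In the product C8-C4 is broken. C4-C9 forms to the labelled methylene end of the allene. C8-C1 forms to the central allene carbon. The reacting atoms C1, C9, C4 and C8 make a ring of four atoms at the transition state.

How high would the barrier be? The forecaster reasoned that a four-centre exchange of a single bond with a double bond is electronically disfavoured. It reasoned further that the saturated bond would have to twist away from alignment with the allene. The forecaster expected only slight help from the groups, since the acyl bond should be somewhat weaker than an ordinary alkyl-alkyl bond. A very demanding climb was therefore expected.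

How long would the two new bonds be? The forecaster argued that C4 should reach for the methylene end readily, because the carbonyl carbon could steady incipient positive or radical character. The forecaster judged the secondary, encumbered C8 to be the slower partner. The contact from C8 to C1 was therefore expected to be the longer of the two at the transition state.

Where would the transition state stand? The forecaster expected the reaction to release energy, since a cumulated double bond would be traded for an ordinary alkene. It reasoned nonetheless that the four-centre geometry should keep the reorganisation of the bonds in the middle, and it guessed a central transition state.

The RGD1 data set reports no path followed from this saddle point at a DFT level; it assigned the saddle point to this reaction with a trained classifier. The saddle point and the energies are the set's: electronic energies at B3LYP-D3/TZVP in the gas phase, each side as the set optimised it, each molecule on its own. Ours, at B3LYP-D3(BJ)/def2-SVP on the set's geometries, are the bond orders (Wiberg, IAO basis) and the IAO charges.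

What does the geometry of the saddle point look like? For the contact between the isopropyl carbon and the central allene carbon, the optimised structure has a C8-C1 distance of 2.56 Å at the transition state. On this distance: the forecast of 2.30 Å for C8-C1 was 0.26 Å too short.

And the bond from the carbonyl carbon to the methylene end? Here the computed structure shows a C4-C9 distance of 1.71 Å. The forecast of 2.05 Å for C4-C9 was 0.34 Å too long. The bond inside the ketone appears with a C8-C4 distance of 1.99 Å.

What do the bond orders say of the same picture? The analysis finds C4-C9 with a bond order of 0.66, beside C8-C4 with a bond order of 0.52 and C8-C1 with a bond order of 0.20. The allene bond inside the ring appears as C9-C1 with a bond order of 1.26.

How far has each bond come? In shares of the whole change, C4-C9 stands at 69% of its change in bond order, and C8-C4 stands at 46% of its change in bond order. For the third bond, C8-C1 stands at 20% of its change in bond order. Between the two new bonds, C4-C9 is further along than C8-C1 at the transition state. Over all of them, on average the three forming and breaking bonds stand at 45% of their change in bond order at the transition state. As to the position of the saddle point, the blind forecast that the transition state would be central holds: this is a central transition state.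

What of the energies? The two sides differ by a reaction energy of -31.1 kcal/mol. The way back meets a reverse barrier of 109.6 kcal/mol above the product. In the forward direction the calculation gives a barrier of 78.5 kcal/mol above the separate reactants. Against that figure, the blind forecast of 65.0 kcal/mol for the barrier was 13.5 kcal/mol too low.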